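The problem as it is set. Given the step `C/[C:9](=[N:1]/[C:6](C)(C)[CH2:8]C)[NH2:7]>>[H]/[N:7]=[C:9](\C)[N:1]=[C:6](C)C.C[CH3:8]`, how high is the barrier, and where between the two sides does the transition state stand? Energies are given in electronic energy at B3LYP-D3/TZVP in the gas phase, unless something else is named, and a barrier is counted from the reactant as the data set optimised it on its own. The RGD1 data set gives the energies, at B3LYP-D3/TZVP; ours, on the set's geometries, are the bond orders and charges, at B3LYP-D3(BJ)/def2-SVP; the set assigned the saddle point to this reaction with a trained classifier, and it reports no path followed from it at a DFT level.

I begin with the structures. The reactant is one molecule, `C[CH2:8][C:6](C)(C)/[N:1]=[C:9](/C)[NH2:7]`. The products are two, `[H]/[N:7]=[C:9](\C)[N:1]=[C:6](C)C` and `C[CH3:8]`. I compare the drawings atom by atom. H7 sits on N7 in the reactant and on C8 in ethane. So N7-H7 breaks and C8-H7 forms. C8 is bonded to C6 in the reactant and not in the products, so C6-C8 breaks. That leaves the three bonds between carbon and nitrogen. C9-N7 rises to a double bond. C9-N1 drops to a single bond. C6-N1 rises to a double bond. I count the reacting atoms: H7, N7, C9, N1, C6, C8. They form a ring of six atoms at the saddle point. I commit to that.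

Now, how high? The forecaster reasoned that cleaving a strong, unpolarized bond between two carbons should be expensive. It thought that moving a hydrogen from nitrogen to carbon would be an unfavourable pairing. The forecaster argued that the two methyl groups on C6 and the conjugation of the product should give some relief. It reasoned, mistakenly, that the bond from the amidine nitrogen to hydrogen would be rather weak, when such a bond is in fact strong. The barrier was expected to come in somewhat below that of an all-carbon analogue.

For this case the calculation gives a barrier of 56.1 kcal/mol in electronic energy at B3LYP-D3/TZVP in the gas phase (above the reactant as the data set optimised it on its own). On the height: the blind forecast of 50.0 kcal/mol for the barrier in electronic energy at B3LYP-D3/TZVP in the gas phase (above the reactant as the data set optimised it on its own) was 6.1 kcal/mol too low. For the balance of the two sides the calculation gives an 11.6 kcal/mol reaction energy in electronic energy at B3LYP-D3/TZVP in the gas phase (between the molecules of the two sides, each as the data set optimised it on its own). The way back has a reverse barrier of 44.5 kcal/mol in electronic energy at B3LYP-D3/TZVP in the gas phase (above the separate products, each as the data set optimised it on its own).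

Next question: where is the hydrogen at the saddle point? The forecaster pictured the hydrogen shift as roughly in the middle. It expected the bond to nitrogen to be somewhat lengthened and the bond to carbon to be long.

The calculation gives lengths of 1.46 Å for C8-H7 and 1.23 Å for N7-H7 and 2.47 Å for C6-C8 at the transition state. On the new bond to carbon: the forecast of 1.45 Å for C8-H7 was 0.01 Å too short, which counts as a hit. On the bond to nitrogen: the forecast of 1.30 Å for N7-H7 was 0.07 Å too long, which counts as a hit.

Lengths are one measure. I want bond orders too, and I need to know what they mean: the charges are IAO charges and the bond orders are of Wiberg's kind, in the IAO basis, at B3LYP-D3(BJ)/def2-SVP on the data set's geometries. The two bonds to H7 come with a bond order of 0.52 for N7-H7 at the transition state and a bond order of 0.37 for C8-H7. The skeleton bond that breaks comes with a bond order of 0.30 for C6-C8. Side by side, the bond order of C6-C8 at the transition state, 0.30, is smaller than that of N7-H7, 0.52.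

How far has each bond come? For the hydrogen, N7-H7 has made 43% of its change in bond order at the transition state, and C8-H7 has made 38% of its change in bond order. For the skeleton, C6-C8 has made 69% of its change in bond order. Comparing these shares, at the transition state, C6-C8 is further along than C8-H7, and at the transition state, N7-H7 and C8-H7 are about equally far along.

What of the three bonds between carbon and nitrogen? The calculation gives a bond order of 1.43 for C9-N7 at the transition state, a bond order of 1.42 for C9-N1 and a bond order of 1.44 for C6-N1.

One look at the charges across the breaking bond. The calculation puts -0.45 e on C8 and 0.23 e on C6.

Last question: where does the saddle point stand overall? On the average, the three forming and breaking bonds have made 50% of their change in bond order on average. By that count, this is a central transition state.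

Answer: a barrier of 56.1 kcal/mol in electronic energy at B3LYP-D3/TZVP in the gas phase (above the reactant as the data set optimised it on its own); a central transition state.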